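The diene `[CH2:9]=[CH:3][C:7](=[CH2:6])Br` carries its bromine on the inner carbon C7. C7 is double-bonded to the methylene end C6 and single-bonded to C3, and C3 is double-bonded to the other methylene end, C9. The aldehyde `COC(=O)C[CH:1]=[O:8]` offers the carbonyl group C1-O8, and its carbon C1 is bonded to a methylene that bears the ester group.

Two diene ends can meet two carbonyl ends, and a six-membered ring closes either way. On the para paths C9-C1 and C6-O8 form: `Br[C:7]([CH:3]=[CH2:9])=[CH2:6].COC(=O)C[CH:1]=[O:8]>>COC(=O)C[C@H:1]1[CH2:9][CH:3]=[C:7](Br)[CH2:6][O:8]1`. On the meta paths the ends are exchanged, and C6-C1 and C9-O8 form: `Br[C:7]([CH:3]=[CH2:9])=[CH2:6].COC(=O)C[CH:1]=[O:8]>>COC(=O)C[C@H:1]1[CH2:6][C:7](Br)=[CH:3][CH2:9][O:8]1`. On each path C1-O8 drops to a single bond and C3-C7 rises to a double bond, while C7-C6 and C9-C3 drop to single bonds. Each regiochemistry comes in an endo and an exo form, which makes four paths. The endo para product `COC(=O)C[C@H:1]1[CH2:9][CH:3]=[C:7](Br)[CH2:6][O:8]1` and the exo para product `COC(=O)C[C@@H:1]1[CH2:9][CH:3]=[C:7](Br)[CH2:6][O:8]1` are drawn with opposite configuration at C1, and the same goes for the meta products `COC(=O)C[C@H]1CC(Br)=CCO1` and `COC(=O)C[C@@H]1CC(Br)=CCO1`. The drawings in each pair are mirror images, and the hand shown is arbitrary, since each path gives both enantiomers.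

The forecaster reasoned that the ester group would make C1 the electrophilic end of the carbonyl group, and that the better nucleophilic diene terminus would decide the regiochemistry. It reasoned that the lone pairs of bromine would enrich C6 and would support the positive charge developing as C6 attacks C1. The forecaster expected only inductive withdrawal from bromine when C9 attacks C1. The forecaster expected that the meta paths would have the lower barriers. It thought that the ester group would keep contact with the diene in the endo arrangement, and that the exo arrangement would lose this contact. The forecaster expected that endo would lie below exo within each regiochemistry.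

Unless something else is named, barriers are counted from the separated molecules and given in electronic energy, in the gas phase, at ωB97M-V/def2-TZVP//B3LYP-D3(BJ)/def2-SVP. The blind forecast that the barriers would rise in the order the endo meta path, the exo meta path, the endo para path and the exo para path holds as far as the calculation tells them apart: in rising order of the barrier in electronic energy above the separated molecules at ωB97M-V/def2-TZVP//B3LYP-D3(BJ)/def2-SVP in the gas phase: the endo meta path, 21.4 kcal/mol, and the exo meta path, 22.4 kcal/mol, about the same; the endo para path, 24.0 kcal/mol, and the exo para path, 24.7 kcal/mol, about the same.

The geometries of the saddle points come next. Each transition state holds the reacting atoms in a ring of six. By bond order is meant the Wiberg bond order in the IAO basis, at B3LYP-D3(BJ)/def2-SVP.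

Start with the para bonds, C9-C1 and C6-O8, in the endo arrangement. The saddle point shows 2.04 Å for C9-C1 and 2.00 Å for C6-O8 at the transition state of the endo para path. In bond order, C9-C1 has made 47% of its change in bond order, and C6-O8 has made 39% of its change in bond order. The exo arrangement of the same bonds has 2.06 Å for C9-C1 and 2.03 Å for C6-O8 at the transition state of the exo para path. Here C9-C1 has made 47% of its change in bond order, and C6-O8 has made 38% of its change in bond order. The meta paths then bring C6-C1 and C9-O8, here in the exo arrangement, with 2.03 Å for C6-C1 and 2.08 Å for C9-O8 at the transition state of the exo meta path. For these bonds C6-C1 has made 49% of its change in bond order, and C9-O8 has made 34% of its change in bond order. The endo arrangement of the meta bonds has 2.04 Å for C6-C1 and 2.03 Å for C9-O8 at the transition state of the endo meta path. There C6-C1 has made 48% of its change in bond order, and C9-O8 has made 36% of its change in bond order. As for the place of the saddle point along each path, the transition state is central in all four paths.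

The two meta paths can now be set side by side: the barrier in electronic energy above the separated molecules at ωB97M-V/def2-TZVP//B3LYP-D3(BJ)/def2-SVP in the gas phase of the exo meta path and that of the endo meta path lie 1.0 kcal/mol apart, which counts as about the same. The endo meta path and the exo meta path lie too close to name a winner. Measured across the regiochemistry, the barrier in electronic energy above the separated molecules at ωB97M-V/def2-TZVP//B3LYP-D3(BJ)/def2-SVP in the gas phase of the endo para path lies 2.6 kcal/mol above that of the endo meta path. For the exo para path, the barrier in electronic energy above the separated molecules at ωB97M-V/def2-TZVP//B3LYP-D3(BJ)/def2-SVP in the gas phase of the exo para path lies 3.3 kcal/mol above that of the endo meta path. The series as a whole has a range of 3.3 kcal/mol between the lowest and the highest value of the barrier in electronic energy above the separated molecules at ωB97M-V/def2-TZVP//B3LYP-D3(BJ)/def2-SVP in the gas phase in the series.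

Beyond the saddle points lie the products, each with the ring closed and the bromine on C7. In rising order of the reaction energy in electronic energy between the separate, relaxed molecules of the two sides at ωB97M-V/def2-TZVP//B3LYP-D3(BJ)/def2-SVP in the gas phase: the endo meta path, -30.9 kcal/mol, and the exo meta path, -30.9 kcal/mol, and the endo para path, -30.6 kcal/mol, and the exo para path, -30.6 kcal/mol, about the same.

A further set of barriers comes from the geometry calculations themselves. Among them is a barrier of 18.1 kcal/mol in electronic energy above the separated molecules at B3LYP-D3(BJ)/def2-SVP in the gas phase on the endo para path. Beside it stands a barrier of 17.8 kcal/mol in electronic energy above the separated molecules at B3LYP-D3(BJ)/def2-SVP in the gas phase on the exo para path. Next comes a barrier of 15.5 kcal/mol in electronic energy above the separated molecules at B3LYP-D3(BJ)/def2-SVP in the gas phase on the exo meta path. The remaining one is a barrier of 15.5 kcal/mol in electronic energy above the separated molecules at B3LYP-D3(BJ)/def2-SVP in the gas phase on the endo meta path.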